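`CC(C)O[C:2]1=[CH:5][C@H:9](C)[S:3](=O)(=O)[CH2:4]1`

An isopropoxy group sits on C2, the ring carbon that carries the double bond to C5. C5 is joined to C9, and C9 carries a methyl group and the bond to S3. S3 bears two oxygens and is joined to the methylene carbon C4, which is bonded back to C2. The ring of the reactant has five atoms.

What do these atoms have to do? The step is drawn as `CC(C)O[C:2]1=[CH:5][C@H:9](C)[S:3](=O)(=O)[CH2:4]1>>CC(C)O[C:2](/[CH:5]=[CH:9]/C)=[CH2:4].O=[S:3]=O`. C9-S3 and C4-S3 break, and the sulfur leaves with its two oxygens. C2-C5 drops to a single bond, while C2-C4 and C5-C9 rise to double bonds, so the four carbons remain as a chain.

The step drawn here, read from left to right, is a cheletropic loss of sulfur dioxide from a 3-sulfolene to a diene.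

What would one foresee from the structures alone? Both carbon-sulfur bonds would be expected to stretch in a single movement, with no intermediate on the way. The forecaster reasoned that lone-pair donation from the isopropoxy oxygen would stabilise the developing diene and trim the barrier a little. The methyl group on C9 should weaken C9-S3 slightly and should ease the cleavage there.

And the energy of the two sides? The forecaster reasoned that two strong carbon-sulfur bonds would be traded for one new carbon-carbon pi bond and a stable sulfur dioxide. It reasoned that this trade would cost energy, and that conjugation in the substituted diene and release of the ring would trim the cost.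

How high is the barrier? Unless something else is named, an energy here is an electronic energy at ωB97M-V/def2-TZVP on geometries from B3LYP-D3(BJ)/def2-SVP in the gas phase, and a barrier is counted from the reactant at its lowest located minimum. The calculation finds a 31.2 kcal/mol barrier in electronic energy above the reactant at its lowest located minimum at ωB97M-V/def2-TZVP//B3LYP-D3(BJ)/def2-SVP in the gas phase. The blind forecast of 35.0 kcal/mol for the barrier in electronic energy above the reactant at its lowest located minimum at ωB97M-V/def2-TZVP//B3LYP-D3(BJ)/def2-SVP in the gas phase came out 3.8 kcal/mol too high.

What becomes of that number when the kind of energy changes? With zero-point vibration included, the saddle point stands at a 29.4 kcal/mol barrier in electronic energy with zero-point energy above the reactant at its lowest located minimum at ωB97M-V/def2-TZVP//B3LYP-D3(BJ)/def2-SVP in the gas phase. The thermal step to enthalpy brings a 29.6 kcal/mol barrier in enthalpy above the reactant at its lowest located minimum at ωB97M-V/def2-TZVP//B3LYP-D3(BJ)/def2-SVP in the gas phase. Harmonic free energy brings a 29.3 kcal/mol barrier in free energy (harmonic, 1 atm) above the reactant at its lowest located minimum at ωB97M-V/def2-TZVP//B3LYP-D3(BJ)/def2-SVP in the gas phase. Treating the low modes after Grimme brings a 29.1 kcal/mol barrier in free energy (low modes after Grimme, 1 atm) above the reactant at its lowest located minimum at ωB97M-V/def2-TZVP//B3LYP-D3(BJ)/def2-SVP in the gas phase.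

One choice remains open for a free energy. A standard state fixes the reference at which each species is counted, a pressure for a gas and a concentration for a dissolved species. On the molar reference, the harmonic treatment has a 29.3 kcal/mol barrier in free energy (harmonic, 1 M) above the reactant at its lowest located minimum at ωB97M-V/def2-TZVP//B3LYP-D3(BJ)/def2-SVP in the gas phase. The Grimme treatment on that reference has a 29.1 kcal/mol barrier in free energy (low modes after Grimme, 1 M) above the reactant at its lowest located minimum at ωB97M-V/def2-TZVP//B3LYP-D3(BJ)/def2-SVP in the gas phase.

Where does the step lead? The path closes with a reaction energy in electronic energy between the minima at the two ends of the path at ωB97M-V/def2-TZVP//B3LYP-D3(BJ)/def2-SVP in the gas phase that comes to 10.7 kcal/mol. The geometry calculation has a reaction energy in electronic energy between the minima at the two ends of the path at B3LYP-D3(BJ)/def2-SVP in the gas phase that comes to -2.9 kcal/mol. The two sides, once apart, stand at a reaction energy in electronic energy between the separate, relaxed molecules of the two sides at ωB97M-V/def2-TZVP//B3LYP-D3(BJ)/def2-SVP in the gas phase that comes to 17.0 kcal/mol. As for the energy of the whole step, the blind forecast of 8.0 kcal/mol for the reaction energy in electronic energy between the separate, relaxed molecules of the two sides at ωB97M-V/def2-TZVP//B3LYP-D3(BJ)/def2-SVP in the gas phase came out 9.0 kcal/mol too low.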